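Start with the bonds. In `c1csc([C:6]#[N+:3][O-:4])c1.C[CH:9]=[CH2:5]>>C[C@H:9]1[O:4][N:3]=[C:6](c2cccs2)[CH2:5]1` the two to make are C6-C5 and O4-C9. Nothing has to be broken outright: C5-C9 drops to a single bond, and C6-N3 goes from the triple bond drawn on the left to a double bond on the right. N3 and O4 stay joined on both sides of the arrow.

Now the parts. In the first partner, C6 carries the thiophene ring and is joined to N3, which is joined to O4. N3 has a formal plus charge and O4 a formal minus charge. That makes a chain of three atoms, C6, N3 and O4, and its two ends are the atoms that take new partners. In the second partner, C9 carries the methyl group and C5 is the methylene end. The new ring on the right has five atoms: C9, O4, N3, C6 and C5. Both formal charges are gone there. The thiophene ring stays on C6, and C9 ends up with four different groups on it: the methyl group, a hydrogen, O4 and C5.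

The step drawn here, read from left to right, is a 1,3-dipolar cycloaddition of a nitrile oxide to an alkene.

All of that can be read from the drawing. What the drawing leaves open is the energy along the way, and that is what a chemist planning this step wants to see. Throughout, the level is B3LYP-D3(BJ)/def2-SVP in the gas phase, the energies are given in electronic energy and a barrier is counted from the complex of the two partners, unless something else is named. Bond orders are Wiberg bond orders in the IAO basis.

Take C6 with C5, and O4 with C9, on the climb: once 4% of the stretch of the path in which the bonds change lies behind, the electronic energy at B3LYP-D3(BJ)/def2-SVP in the gas phase has come to 8.7 kcal/mol above the complex of the two partners; C6-C5 measures 2.55 Å (bond order 0.06), O4-C9 measures 2.64 Å (0.05).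

Where on the path does the transition state stand? 31% of the stretch of the path in which the bonds change lies before the transition state.

How high is it? The path's own figure is a 13.7 kcal/mol barrier above the complex of the two partners, in electronic energy at B3LYP-D3(BJ)/def2-SVP in the gas phase. Beside it stands a 16.5 kcal/mol barrier above the complex of the two partners, in electronic energy at ωB97M-V/def2-TZVP//B3LYP-D3(BJ)/def2-SVP in the gas phase.

Counting both forming bonds, how far has the change in bond order gone at the transition state? At the transition state the two forming bonds stand, on average, at 25% of their change in bond order; under 40% counts as early and over 60% as late, so it is early; the per cent of the stretch measures something else, the place on the way.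

Now look at C6-C5 and O4-C9 once again, on the other side of the transition state: once 77% of the stretch of the path in which the bonds change lies behind, the electronic energy at B3LYP-D3(BJ)/def2-SVP in the gas phase has come to 13.6 kcal/mol below the complex of the two partners; C6-C5 measures 1.66 Å (bond order 0.89), O4-C9 measures 1.94 Å (0.65). The path goes on beyond the point at 77% of that stretch: the energy there is still 26.9 kcal/mol above the minimum at the product end of the path. The step has a reaction energy of -40.5 kcal/mol between the minima at the two ends of the path, in electronic energy at B3LYP-D3(BJ)/def2-SVP in the gas phase. On the same geometries the more reliable ωB97M-V/def2-TZVP gives this step a reaction energy of -49.1 kcal/mol.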